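How high is the barrier to this step at palladium? `[Pd+:2]<-1(<-[P:4](C(C)C)(CC[P:6]1(C(C)C)C(C)C)C(C)C)[C@@H:3](C(OC)=O)[CH2:5]c1c([nH]c(n(c1)[C@H]1[C@@H](C)[C@@H]([C@@H](CO)O1)O)=O)=O>>[PdH+:2]<-1<-2(<-[CH:5](c3c([nH]c(n([C@H]4[C@@H](C)[C@H](O)[C@H](O4)CO)c3)=O)=O)=[CH:3]2C(=O)OC)<-[P:4](C(C)C)(C(C)C)CC[P:6]1(C(C)C)C(C)C` The step is the loss of a beta hydrogen from a cationic palladium alkyl to the metal. An arrow marks a ligand atom that lends electrons to the metal, and neighbouring carbons with arrows are held side-on as one unit. Both energies and geometries were computed with OrbMol v2 (a neural network potential). Pd2 holds C3 as its alkyl carbon; C3 bears a methyl ester and joins C5, which bears H5 and a pyrimidinedione ring with a sugar on nitrogen. The ligands on Pd2 at the start include bis(diisopropylphosphino)ethane. The system carries a single positive charge, and no counterion was included. This is a single step of the cycle, from a complex taken as formed. At the start H5 and C5 are held by Pd2 in an agostic contact that is not drawn. As drawn, Pd2-H5 forms, and C5-H5 breaks; C5 joins Pd2 as part of the bound alkene.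

The forecaster, given the drawing, the type of step and a note on the start but no number, reasoned that the electron-rich chelate left an electron-hungry cation with a single open site, and that C5-H5 therefore already lay strongly held side-on, stretched, with H5 near Pd2. Much of the approach to elimination seemed paid for already, and the forecaster expected a small barrier, spent mainly on further cleavage of C5-H5 and on turning the forming double bond into the coordination plane. The ester on C3 seemed to make the alkene electron-poor and a weaker donor to the cation, while the ring on C5 added a little conjugation but pressed against the isopropyl groups and left the alkene unevenly held. A hydride opposite a phosphorus looked unfavourable, and with so late a metal the side-on alkyl form seemed likely to lie a little below the hydride alkene form, which pointed to a mildly uphill step. The forecaster therefore placed the saddle point late and near the product in energy. Pd2-H5 was then to be almost a finished bond, a little longer than its final value, with C5-H5 well stretched.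

The calculation ran as follows. OrbMol v2 approximates ωB97M-V/def2-TZVPD; a small network taught at this level on like steps corrected the electronic energies. Electronic energies hold no zero-point energy, while a hydrogen moves in this step. Barriers count from the starting minimum, in gas-phase electronic energy. The step passes through a saddle point 7.5 kcal/mol above the start. A single initial conformer stands behind the barrier. For the barrier the forecast stood at 5.0 kcal/mol, 2.5 kcal/mol too low. The step ends 6.1 kcal/mol above its start. On the end minus the start the forecaster said 3.0 kcal/mol, which is 3.1 kcal/mol too low. One barrier of the step, forward or back, lies near the method's error. C5-H5 is 1.17 Å in the reactant form and 1.75 Å in the transition state; on C5-H5 in the transition state the forecaster offered 1.52 Å, which is 0.23 Å too short. At the transition state Pd2-H5 is 1.59 Å, in the product form 1.57 Å; for Pd2-H5 at the saddle the forecast was 1.61 Å, 0.02 Å too long. Pd2-C5 runs from 2.37 Å in the reactant form to 2.28 Å in the transition state. Pd2-C3 is 2.06 Å in the reactant form, 2.17 Å at the transition state and 2.27 Å in the product form. In the reactant form C3-C5 is 1.51 Å, at the saddle point 1.41 Å, in the product form 1.37 Å. Pd2-P6 goes from 2.25 Å in the reactant form to 2.33 Å in the transition state and to 2.37 Å in the product form. Pd2-P4 is 2.27 Å at the transition state, against 2.34 Å in the reactant form and 2.24 Å in the product form. The bound alkene ends with its two groups on opposite sides of the double bond. At the start C3 stands across Pd2 from P4, at the end the former H5 from P6; rearranged forms were not examined.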